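Notes to self, ethyl versus acetyl on the dipole. The ethyl member's dipole `[CH2-:3]/[N+:6](C)=[CH:8]/CC` has an ethyl group on C8, a methyl group on N6 and a bare methylene end at C3. Its partner `C/[CH:7]=[CH:9]/OC` has a methoxy group on C9 and a methyl group on C7. Drawn out, the reaction is `CC/[CH:8]=[N+:6](\C)[CH2-:3].CO/[CH:9]=[CH:7]/C>>CC[C@H:8]1[N:6](C)[CH2:3][C@@H:7](C)[C@@H:9]1OC`. C8-C9 and C3-C7 form, and C9-C7 and N6-C8 each drop to a single bond. The product holds a five-membered ring containing one nitrogen.

The acetyl member, `[CH2-:3]/[N+:6](C)=[CH:8]/C(C)=O`, swaps the ethyl group for an acetyl group and changes nothing else. The varied group sits directly on C8, an atom that gains a bond.

The forecaster reasoned that the ethyl ylide would be a poor match for the alkoxy alkene, a donor meeting a donor. The forecaster argued that the acetyl group would pull the empty orbital of the dipole down and put its largest coefficient at C3. The forecaster judged that the electronic roles would be complementary there and mismatched in the ethyl case. It reasoned that the improved pairing would more than repay the stabilisation of the acetyl ylide in its ground state. The forecaster expected the acetyl member to have the lower barrier and put a figure on the gap.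

Unless the sentence names something else, read every energy as electronic energy at ωB97M-V/def2-TZVP on geometries from B3LYP-D3(BJ)/def2-SVP in the gas phase and every barrier as measured from the separated molecules. Each member's transition state is the endo one; the exo paths are not compared here. Endo and exo go by the alkene's methyl group here, and not by its ether group. As to the order of the two barriers, the blind forecast that the acetyl member would have the lower barrier does not hold: the barrier in electronic energy above the separated molecules at ωB97M-V/def2-TZVP//B3LYP-D3(BJ)/def2-SVP in the gas phase for the acetyl member, 8.8 kcal/mol, is higher than that for the ethyl member, 2.4 kcal/mol. The blind forecast of 4.0 kcal/mol for the gap by which the acetyl member would lie below the other, both barriers taken in electronic energy above the separated molecules at ωB97M-V/def2-TZVP//B3LYP-D3(BJ)/def2-SVP in the gas phase, came out 10.4 kcal/mol too large. The barrier in electronic energy above the separated molecules at ωB97M-V/def2-TZVP//B3LYP-D3(BJ)/def2-SVP in the gas phase of the ethyl member lies 6.4 kcal/mol below that of the acetyl member.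

Now the transition states. By bond order is meant the Wiberg bond order in the IAO basis, at B3LYP-D3(BJ)/def2-SVP. C8 carries the varied group. The bond to look at next is C8-C9. For its length, C8-C9 at the transition state of the ethyl member, 2.41 Å, is shorter than that bond at the transition state of the acetyl member, 2.48 Å. In terms of bond order, the share of its change in bond order that C8-C9 has made at the transition state of the acetyl member, 26%, and that at the transition state of the ethyl member, 27%, are about the same.

On to the other new bond. For its length, C3-C7 at the transition state of the acetyl member, 2.19 Å, is shorter than that bond at the transition state of the ethyl member, 2.43 Å. In terms of bond order, the share of its change in bond order that C3-C7 has made at the transition state of the acetyl member, 39%, is larger than that at the transition state of the ethyl member, 28%.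

Inside the acetyl member, C3-C7 at the transition state of the acetyl member, 2.19 Å, is shorter than C8-C9, 2.48 Å. Inside the ethyl member, C8-C9 at the transition state of the ethyl member, 2.41 Å, and C3-C7, 2.43 Å, are about the same, and C3-C7 and C8-C9 are about equally far along at the transition state of the ethyl member. Placing the saddle points on the path, the transition state is early in both members.

As for where the step ends, the reaction energy in electronic energy between the separate, relaxed molecules of the two sides at ωB97M-V/def2-TZVP//B3LYP-D3(BJ)/def2-SVP in the gas phase for the ethyl member, -76.4 kcal/mol, is lower than that for the acetyl member, -58.9 kcal/mol. For a second reading of the two barriers, the barrier in electronic energy above the separated molecules at B3LYP-D3(BJ)/def2-SVP in the gas phase for the acetyl member, 4.0 kcal/mol, is higher than that for the ethyl member, -0.8 kcal/mol.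

Does the barrier go along with the C8-C9 distance at the transition state in this pair?

In this pair the lower barrier in electronic energy above the separated molecules at ωB97M-V/def2-TZVP//B3LYP-D3(BJ)/def2-SVP in the gas phase goes with the shorter C8-C9 distance at the transition state.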